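Start with what hangs on the reacting atoms. In `[N-:2]=[N+:4]=[N:1]c1ccc(Cl)cc1` the azide chain runs N1, N4, N2, with N4 in the middle, and N1 carries a benzene ring with chlorine para to N1. The far end of the chain, N2, carries nothing. In `CCN(C)[C:5]#[N:9]` the cyano carbon C5 is bonded to a nitrogen bearing one ethyl and one methyl group, and N9 is the bare end of the triple bond. The reaction as drawn is `Clc1ccc([N:1]=[N+:4]=[N-:2])cc1.CCN(C)[C:5]#[N:9]>>CCN(C)[c:5]1[n:1](-c2ccc(Cl)cc2)[n:4][n:2][n:9]1`.

The step drawn here, read from left to right, is a 1,3-dipolar cycloaddition of an organic azide to a cyano group.

The two new bonds are N1-C5 and N2-N9. In `CCN(C)[c:5]1[n:9][n:2][n:4][n:1]1-c1ccc(Cl)cc1` the atoms C5, N1, N4, N2 and N9 make a five-membered ring, with the aryl group on N1 and the ethyl-methyl amino group on the neighbouring C5. At the saddle point the reacting atoms form a ring of five atoms. That saddle point and the minima on both sides were optimised at B3LYP-D3(BJ)/def2-SVP, and every other level below is a single point on those structures.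

Anyone who quotes a barrier for this step has picked a level. How high is the barrier, and how much does the quoted number differ from level to level? What does each level give for the reaction energy?

Energies are given in electronic energy at B3LYP-D3(BJ)/def2-SVP in the gas phase and a barrier is counted from the separated molecules, unless something else is named. Starting from the two molecules, the calculation arrives at a 20.8 kcal/mol barrier at B3LYP-D3(BJ)/def2-SVP in the gas phase, in electronic energy, above the separated molecules. Forming the product comes with a reaction energy of -30.9 kcal/mol at B3LYP-D3(BJ)/def2-SVP in the gas phase, in electronic energy, between the separate, relaxed molecules of the two sides.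

The next level swaps only the basis set. Here the saddle point stands at a 25.1 kcal/mol barrier at B3LYP-D3(BJ)/def2-TZVP//B3LYP-D3(BJ)/def2-SVP in the gas phase, in electronic energy, above the separated molecules. The product side comes with a reaction energy of -24.1 kcal/mol at B3LYP-D3(BJ)/def2-TZVP//B3LYP-D3(BJ)/def2-SVP in the gas phase, in electronic energy, between the separate, relaxed molecules of the two sides. From B3LYP-D3(BJ)/def2-SVP to B3LYP-D3(BJ)/def2-TZVP//B3LYP-D3(BJ)/def2-SVP the barrier, counted from the separated molecules, rises by 4.3 kcal/mol; both barriers are in electronic energy in the gas phase.

Now keep that basis set and swap the functional. This single point yields a 23.7 kcal/mol barrier at PBE0-D3(BJ)/def2-TZVP//B3LYP-D3(BJ)/def2-SVP in the gas phase, in electronic energy, above the separated molecules. For the product it yields a reaction energy of -35.1 kcal/mol at PBE0-D3(BJ)/def2-TZVP//B3LYP-D3(BJ)/def2-SVP in the gas phase, in electronic energy, between the separate, relaxed molecules of the two sides. From B3LYP-D3(BJ)/def2-SVP to PBE0-D3(BJ)/def2-TZVP//B3LYP-D3(BJ)/def2-SVP the barrier, counted from the separated molecules, rises by 2.9 kcal/mol; both barriers are in electronic energy in the gas phase.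

The last two single points share a functional of their own and differ in basis set. The one at M06-2X/6-31G(d) puts the saddle point at a 23.9 kcal/mol barrier at M06-2X/6-31G(d)//B3LYP-D3(BJ)/def2-SVP in the gas phase, in electronic energy, above the separated molecules. Its product side carries a reaction energy of -36.6 kcal/mol at M06-2X/6-31G(d)//B3LYP-D3(BJ)/def2-SVP in the gas phase, in electronic energy, between the separate, relaxed molecules of the two sides. From B3LYP-D3(BJ)/def2-SVP to M06-2X/6-31G(d)//B3LYP-D3(BJ)/def2-SVP the barrier, counted from the separated molecules, rises by 3.1 kcal/mol; both barriers are in electronic energy in the gas phase.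

The remaining basis set brings a 26.6 kcal/mol barrier at M06-2X/6-311+G(d,p)//B3LYP-D3(BJ)/def2-SVP in the gas phase, in electronic energy, above the separated molecules. Forming the product there comes with a reaction energy of -31.3 kcal/mol at M06-2X/6-311+G(d,p)//B3LYP-D3(BJ)/def2-SVP in the gas phase, in electronic energy, between the separate, relaxed molecules of the two sides. From B3LYP-D3(BJ)/def2-SVP to M06-2X/6-311+G(d,p)//B3LYP-D3(BJ)/def2-SVP the barrier, counted from the separated molecules, rises by 5.8 kcal/mol; both barriers are in electronic energy in the gas phase.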